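`C[C:6](N)([C:4](N)=[CH2:1])[NH2:2]`

On the drawn reactant, C6 carries a methyl group and two amino groups, one of them through N2, and it is joined to C4, which carries an amino group of its own and the double bond to the methylene end C1: `C[C:6](N)([C:4](N)=[CH2:1])[NH2:2]>>C[C:6]1(N)[CH2:1][C:4]1(N)[NH2:2]`. The steps of one class all share one pattern of changing bonds between the same elements; in this step a carbon-carbon bond forms, a carbon-nitrogen bond forms, a carbon-nitrogen bond breaks and a carbon-carbon double bond becomes a single bond; the members are steps that start from one molecule, taken from two public data sets and computed anew. In the steps of one class the same bonds change and the same ones share an atom; the members have at most 10 non-hydrogen atoms. The reactant is one open-chain molecule with four carbons and three nitrogens; C4 and C1 make up an enamine unit, and neither C4 nor C6 carries a hydrogen. Reactant and product have the same atoms, so the step is a rearrangement of one molecule. C6-C1 forms, linking the methylene end to the carbon that held two nitrogens. C4-N2 forms and C6-N2 breaks. C4-C1 drops to a single bond. At the saddle point the reacting atoms form a ring of four atoms. The product is a cyclopropane: C1, C4 and C6 make a three-membered ring, C4 now bears two amino groups, and C6 bears one amino group beside its methyl group. Electronic energies in the gas phase, barriers from the minimum at the reactant end of the path; both levels on geometries from B3LYP-D3(BJ)/def2-SVP. At M06-2X/def2-TZVP this step's barrier is 71.9 kcal/mol, at ωB97M-V/def2-TZVP 70.2 kcal/mol: a move by -1.7 kcal/mol. Eight of ten of the 182 steps of its class computed alike show a move between -2.2 kcal/mol and -0.2 kcal/mol, with a median of -1.1 kcal/mol: this step lies inside that span. What carries over to a next step computed alike is the barrier at M06-2X/def2-TZVP plus the class's median, with an allowance of 1.1 kcal/mol, as an estimate of the barrier at ωB97M-V/def2-TZVP: it held in eight of ten or more of these steps. Left as it stands, this step's 71.9 kcal/mol at M06-2X/def2-TZVP lies 1.7 kcal/mol from its barrier at ωB97M-V/def2-TZVP; once the median is added the distance is 0.6 kcal/mol (the sum: 70.8 kcal/mol): within the allowance. This step is itself among the 182 steps counted.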